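In `C=C/[CH:6]=[N+:2](\C)[CH2-:4].C/[CH:8]=[CH:7]\CC#N>>C=C[C@H:6]1[N:2](C)[CH2:4][C@@H:7](CC#N)[C@H:8]1C` two bonds have to be made, C6-C8 and C4-C7, and a ring of five atoms closes. Along the way C8-C7 drops to a single bond, as does C6-N2. The partner for `C=C/[CH:6]=[N+:2](\C)[CH2-:4]` is `C/[CH:8]=[CH:7]\CC#N`, and C7 carries the cyanomethyl group. The second reaction keeps all of that and swaps one group: its partner is `C/[CH:8]=[CH:7]\C(F)(F)F`, and C7 carries the trifluoromethyl group. The change sits directly on C7, an atom that gains a bond in C4-C7, and C8, the next atom along, carries a methyl group in both reactions.

Reading this as a synthetic chemist, I have three questions. How high is the barrier with each group? How far has C4-C7 come next to C6-C8 in each case? And what charge sits on C7 while the bonds are forming?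

The setting, unless another is named: electronic energy, ωB97M-V/def2-TZVP//B3LYP-D3(BJ)/def2-SVP, the gas phase, with a barrier measured from the separated molecules. Now for the barrier itself: going from the cyanomethyl member to the trifluoromethyl member lowers the barrier in electronic energy above the separated molecules at ωB97M-V/def2-TZVP//B3LYP-D3(BJ)/def2-SVP in the gas phase by 3.4 kcal/mol, from -1.1 kcal/mol to -4.5 kcal/mol.

Next, the transition states. Each one is endo, counted from the methyl group on C8, and the reacting atoms form a ring of five atoms. The bond orders are of Wiberg's kind, in the IAO basis and the charges are IAO charges, at B3LYP-D3(BJ)/def2-SVP. Start with C4-C7, the new bond at the changed carbon, and set it beside C6-C8. At the transition state of the cyanomethyl member, C4-C7 and C6-C8 are about equally far along, and C4-C7 and C6-C8 are about equally far along at the transition state of the trifluoromethyl member. How far have the two new bonds got on average? The mean share of their change in bond order that the two forming bonds have made at the transition state of the trifluoromethyl member, 22%, is smaller than that at the transition state of the cyanomethyl member, 28%. The transition state is early in both members.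

Now the charge on C7, the carbon that carries the changed group: the charge on C7 at the transition state of the trifluoromethyl member, -0.24 e, is more negative than that at the transition state of the cyanomethyl member, -0.17 e. The other alkene carbon, C8, shows a charge of -0.15 e on C8 at the transition state of the cyanomethyl member and a charge of -0.13 e on C8 at the transition state of the trifluoromethyl member. Then the rest of the transition state: the two members are about the same in the charge on C6, the charge on C4 and the synchronicity, all at the transition state.

Where does the step end? The products are `C=C[C@@H:6]1[C@H:8](C)[C@H:7](CC#N)[CH2:4][N:2]1C` and `C=C[C@@H:6]1[C@H:8](C)[C@H:7](C(F)(F)F)[CH2:4][N:2]1C`. In each product the ring holds N2, C4, C7, C8 and C6, with the group from C7 still in place. The reaction energy in electronic energy between the separate, relaxed molecules of the two sides at ωB97M-V/def2-TZVP//B3LYP-D3(BJ)/def2-SVP in the gas phase for the cyanomethyl member, -70.0 kcal/mol, and that for the trifluoromethyl member, -70.7 kcal/mol, are about the same. One last look at the barrier: the barrier in electronic energy above the separated molecules at B3LYP-D3(BJ)/def2-SVP in the gas phase for the cyanomethyl member, -4.1 kcal/mol, is higher than that for the trifluoromethyl member, -8.0 kcal/mol.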